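Look at the reactant before anything else: `COC[c:4]1[cH:7]c[cH:3][c:8]([O:9][CH2:2][CH:12]=[CH2:6])[cH:10]1`. What sits on the reacting atoms? O9 is an ether oxygen held between the ring carbon C8 and the allyl methylene C2. C2 is bonded to C12, and C12 carries a double bond to the terminal methylene C6. On either side of C8 in the benzene ring you find C3 and C10, each bearing a hydrogen. C10 has a second neighbour, C4, and C4 bears the methoxymethyl group.

Now the product: `COC[C:4]1=[CH:7]C=[CH:3][C:8](=[O:9])[C@H:10]1[CH2:6][CH:12]=[CH2:2]`. What has changed? C10-C6 forms and O9-C2 breaks. C8-O9 rises to a double bond, a carbonyl group. C2-C12 rises to a double bond, while C12-C6 drops to a single bond. The allyl chain has been turned end for end. C10 now holds four single bonds, one of them to hydrogen, and the ring is drawn as a cyclohexadienone.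

Which atoms close the ring at the saddle point? C10, C8, O9, C2, C12 and C6, six of the labelled atoms, and the shape found there is a chair. The geometry of this saddle point, and of the minima on both sides, was optimised at B3LYP-D3(BJ)/def2-SVP. The other levels are single points on those structures.

So here are your questions. How high is the barrier? By how much does the number differ when the level is changed?

You need a convention for the energies: what follows is electronic energy at B3LYP-D3(BJ)/def2-SVP in the gas phase wherever nothing else is named, with each barrier counted from the reactant at its lowest located minimum.

Take the shifts to begin with, and stay with the same functional name while the basis set changes. For this saddle point, going from B3LYP-D3(BJ)/def2-SVP to B3LYP-D3(BJ)/def2-TZVP//B3LYP-D3(BJ)/def2-SVP, in electronic energy in the gas phase, lowers the barrier, counted from the reactant at its lowest located minimum, by 1.7 kcal/mol.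

And with the other level? There, going from B3LYP-D3(BJ)/def2-SVP to ωB97M-V/def2-TZVP//B3LYP-D3(BJ)/def2-SVP, in electronic energy in the gas phase, raises the barrier, counted from the reactant at its lowest located minimum, by 6.4 kcal/mol.

Now the barriers themselves, in the same order of levels: with the saddle point and the minima on both sides kept as optimised at B3LYP-D3(BJ)/def2-SVP, the barrier in electronic energy above the reactant at its lowest located minimum in the gas phase comes to 32.7 kcal/mol at B3LYP-D3(BJ)/def2-SVP, 31.0 kcal/mol at B3LYP-D3(BJ)/def2-TZVP and 39.2 kcal/mol at ωB97M-V/def2-TZVP.

What of the energy of the reaction? At the geometry's own level the calculation returns a reaction energy in electronic energy between the separate, relaxed molecules of the two sides at B3LYP-D3(BJ)/def2-SVP in the gas phase that comes to 8.5 kcal/mol. The next level yields a reaction energy in electronic energy between the separate, relaxed molecules of the two sides at B3LYP-D3(BJ)/def2-TZVP//B3LYP-D3(BJ)/def2-SVP in the gas phase that comes to 8.3 kcal/mol. For the last level you have a reaction energy in electronic energy between the separate, relaxed molecules of the two sides at ωB97M-V/def2-TZVP//B3LYP-D3(BJ)/def2-SVP in the gas phase that comes to 7.6 kcal/mol.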